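Here is the problem as it is set. The reaction is `C[N:8]([C:2](=O)[O:4]N)[CH3:1]>>C[N:8]=[C:2]=O.N[O:4][CH3:1]`. You are asked how high the barrier is and what the reaction energy is. The convention: energies are given in electronic energy at B3LYP-D3/TZVP in the gas phase, unless something else is named, and a barrier is counted from the reactant as the data set optimised it on its own. The energies are the RGD1 data set's own, at B3LYP-D3/TZVP; the set assigned the saddle point to this reaction with a trained classifier and reports no path followed from it at a DFT level; bond orders and charges are ours, at B3LYP-D3(BJ)/def2-SVP on the data set's geometries.

Now the solution, and you begin with the drawn structures. What is bonded to what in the reactant? N8 carries two methyl groups, one of them C1, and it is bonded to the carbonyl carbon C2. C2 in turn holds O4, and O4 bears an amino group. What do the products show? One is a molecule in which N8 and C2 are joined by a double bond and N8 keeps one methyl group. In the other, the methyl carbon C1 sits on O4, which still holds its amino group. So you can list the changes. C1-N8 breaks. C1-O4 forms. C2-O4 breaks. N8-C2 rises to a double bond. Which atoms are involved? N8, C2, O4 and C1, and they make a ring of four atoms at the transition state.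

How high should such a barrier be? The forecaster reasoned that a methyl group handed over inside so small a ring should be costly, because the angle at the moving carbon could not be the linear one that a substitution at carbon would want. It reasoned further that the lone pair on nitrogen would be tied up with the carbonyl group and should push the methyl group poorly. On the other side, the forecaster thought the amino group would make the oxygen a somewhat better nucleophile, and it expected the cumulated bonding of the product to bring the barrier down. The forecaster concluded that the barrier should lie where thermal alkyl shifts would usually lie.

For this case the calculation gives a barrier of 83.1 kcal/mol in electronic energy at B3LYP-D3/TZVP in the gas phase (above the reactant as the data set optimised it on its own). On the height of the barrier, the blind forecast of 57.0 kcal/mol for the barrier in electronic energy at B3LYP-D3/TZVP in the gas phase (above the reactant as the data set optimised it on its own) came out 26.1 kcal/mol too low. What about the two sides? The calculation gives a reaction energy of 25.7 kcal/mol in electronic energy at B3LYP-D3/TZVP in the gas phase (between the molecules of the two sides, each as the data set optimised it on its own). For the back reaction it gives a reverse barrier of 57.4 kcal/mol in electronic energy at B3LYP-D3/TZVP in the gas phase (above the separate products, each as the data set optimised it on its own).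

Where does the methyl carbon stand at the saddle point? The forecaster expected it roughly in the middle between the two heteroatoms, with both partial bonds stretched. It expected the bond to oxygen to be slightly the shorter one, because bonds from carbon to oxygen should be shorter than those to nitrogen.

The calculated saddle point has C1-O4 at 2.00 Å and C1-N8 at 2.22 Å and C2-O4 at 1.51 Å at the transition state. On the forming bond, the forecast of 2.00 Å for C1-O4 came out exactly right, which counts as a hit. On the breaking bond to nitrogen, the forecast of 2.05 Å for C1-N8 came out 0.17 Å too short.

How far has each bond come? A word on terms: by bond order is meant the Wiberg bond order in the IAO basis, by charge the IAO charge, at B3LYP-D3(BJ)/def2-SVP on the data set's geometries. The methyl carbon is held by a C1-O4 bond order of 0.39 at the transition state and a C1-N8 bond order of 0.39. In shares of the whole change, C1-N8 has made 61% of its change in bond order, and C1-O4 has made 40% of its change in bond order. And the bond from the carbonyl carbon to oxygen? There C2-O4 has made 26% of its change in bond order, and at the transition state, C2-O4 is less advanced than C1-N8. For the fourth bond of the ring the calculation gives an N8-C2 bond order of 1.49 at the transition state. Over the set, on average the three forming and breaking bonds stand at 42% of their change in bond order, and the transition state is central.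

Answer: a barrier of 83.1 kcal/mol in electronic energy at B3LYP-D3/TZVP in the gas phase (above the reactant as the data set optimised it on its own); a reaction energy of 25.7 kcal/mol in electronic energy at B3LYP-D3/TZVP in the gas phase (between the molecules of the two sides, each as the data set optimised it on its own).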